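`C(N(C)Cc1c(C(F)(F)F)[n:5][c:2]2[n:8](-[c:10]3[c:9]([CH3:3])cc(c[c:7]3[CH3:6])C)[c:1]([Cl:4])cn21)c1ccccc1`

This molecule has a benzene ring joined by a single bond from its C10 to N8 of a pair of fused five-membered rings, and those fused rings also carry a trifluoromethyl group and an aminomethyl arm bearing a benzyl group. `C(N(C)Cc1c(C(F)(F)F)[n:5][c:2]2[n:8](-[c:10]3[c:9]([CH3:3])cc(c[c:7]3[CH3:6])C)[c:1]([Cl:4])cn21)c1ccccc1` You asked what it costs to swing the first benzene ring about that bond. The part that moves is this ring, turning about N8-C10.

No bond forms or breaks: this is a biaryl-type turn through the plane. Around N8-C10, C2 belongs to a fused ring, C1 bears a chlorine, C9 bears a methyl group and C7 bears a methyl group. OrbMol v2 (a neural network potential) supplied coordinates and energies. In the flat form C1 lines up with C9, and C2 with C7.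

The forecaster first reasoned that the methyl groups on both sides of C10 held the benzene ring almost at right angles to the fused rings, with weak conjugation across N8-C10 unable to oppose them. The unequal neighbours of N8, chlorine on one side and N5 on the other, seemed likely to tilt the ring a little away from exact right angles. Passing through the plane demanded that one methyl slide by the chlorine while the other passed N5, and the forecaster judged the chlorine contact to dominate the cost. Several things seemed to soften it: the five-membered ring splayed its outer angles, the fused frame pulled N5 back, and the methyl near N5 met only a lone pair, which let the benzene ring shift sideways toward N5. Bending at the N8-C10 bond and at C1 and C10, along with rotation of the methyl, looked likely to help as well. The forecaster therefore settled on a substantial barrier, well below that of a biaryl built from two six-membered rings with every ortho position filled.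

Now for the calculation. Counting starts at the starting minimum, in gas-phase electronic energy. The turn takes a climb of 40.6 kcal/mol to the saddle point. One starting conformer lies behind the barrier. The guess of 18.0 kcal/mol for the barrier proved 22.6 kcal/mol too low. The end minus the start is 0.1 kcal/mol, too little to call one the lower. The potential mimics ωB97M-V with def2-TZVPD.

Now the shape of the path. The twist about N8-C10 reads 6° at the transition state, against about 80° at the start and about 85° at the end, and the forecast of 86° for the twist at the start was about 6° too wide. The torsion angle C1-N8-C10-C7 is 178° in the transition state. Then the two edges in the plane. Where C1 passes C9, the nearest approach is Cl4···H3 at 2.57 Å. On the edge where C2 faces C7, the closest contact at the transition state is N5···H6 at 2.38 Å. The bond and its neighbouring angle complete the picture. At the start N8-C10 is 1.43 Å, at the saddle point 1.44 Å, at the end 1.43 Å. The angle N8-C10-C7 is 118° at the start, 119° at the transition state and 119° at the end. Last, the sense of the turn. One ring is symmetric about the axis in the drawing, so a turn in the opposite sense brings equivalent atoms together; it was not computed.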